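The ring of reacting atoms at the saddle point of `[CH2:9]=[S+:5][O-:3].CC(=O)[C:7]#[CH:1]>>CC(=O)[C:7]1=[CH:1][O:3][S:5][CH2:9]1` has five members: C9, S5, O3, C1 and C7. As drawn, from left to right, this step is a 1,3-dipolar cycloaddition of a sulfine (a thiocarbonyl oxide) to an alkyne. The sulfine `[CH2:9]=[S+:5][O-:3]` is a chain of three heavy atoms. C9, at one end, is a methylene carbon with two hydrogens, joined to S5 by a double bond. S5 stands in the middle, carries the formal positive charge and bears nothing beyond C9 and O3. O3, at the other end, is joined to S5 by a single bond and carries the formal negative charge. The alkyne `CC(=O)[C:7]#[CH:1]` is neutral and terminal: C1 bears one hydrogen, and C7 bears an acetyl group, a carbonyl carbon with a methyl group on it. C7 and C1 are joined by a triple bond. The acetyl group carries no labelled atom, and its carbonyl is drawn as a double bond on both sides of the reaction. The ends of the sulfine pair with the alkyne carbons: C9 with C7, the carbon that bears the acetyl group, and O3 with C1, the carbon that bears the hydrogen. Two bonds form, C9-C7 and O3-C1. C9-S5 drops to a single bond, and C7-C1 drops to a double bond. S5-O3 is drawn as a single bond on both sides. New in the product `CC(=O)[C:7]1=[CH:1][O:3][S:5][CH2:9]1` is a closed ring of C7, C1, O3, S5 and C9: C7 now bears C9 as well as the acetyl group, C1 now bears O3 as well as its hydrogen, and S5 carries no formal charge. B3LYP-D3(BJ)/def2-SVP, gas phase, for energies, geometries and harmonic frequencies alike; in this class two molecules meet at the saddle point, and both barriers count from the separated molecules. The energy that vibrations keep at absolute zero, the zero-point energy, differs between starting point and saddle point: that difference is added. This reaction's barrier: 7.9 kcal/mol in electronic energy, 9.2 kcal/mol with zero-point energy; the correction is +1.3 kcal/mol. Four in five of 615 counted reactions of the class show a correction from +0.7 kcal/mol to +1.3 kcal/mol, median +1.0 kcal/mol. What to try on a further reaction of the class: add 1.0 kcal/mol, allow a margin of 0.3 kcal/mol; at least four cases in five stayed inside that. This reaction's own sum, 8.9 kcal/mol, misses the computed 9.2 kcal/mol by 0.3 kcal/mol: inside the margin.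

How often such an estimate holds was counted on some computed cases of the class; for further cases it may hold less often.

A basis as small as def2-SVP describes oxidised sulfur poorly. On the same geometries the more reliable ωB97M-V/def2-TZVP gives this step an electronic barrier of 18.0 kcal/mol.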